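`C[N+:7]([B-:9](F)(F)[CH2:3][C:8](c1c(F)c(F)c(F)c(F)c1F)=[CH2:5])=[CH2:2]>>C[N:7]([B:9](F)F)[CH2:2][CH2:5][C:8](c1c(F)c(F)c(F)c(F)c1F)=[CH2:3]`

`C[N+:7]([B-:9](F)(F)[CH2:3][C:8](c1ccccc1Cl)=[CH2:5])=[CH2:2]>>C[N:7]([B:9](F)F)[CH2:2][CH2:5][C:8](c1ccccc1Cl)=[CH2:3]`

The two reactions shown share their class: either one, taken from left to right as drawn, is a transfer of the allyl group from boron to the imine carbon within the adduct of an allylborane with an imine, over a ring of six, giving an aminoborane.

The single change between the two: the aryl group on C8 is pentafluorophenyl in the pentafluorophenyl member and 2-chlorophenyl in the 2-chlorophenyl member. The labels run alike in both, and one account of the bonds covers them.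

Left-hand side of each: one molecule with two formal charges, plus on N7 and minus on B9. N7 carries a methyl group, a double bond to the methylene carbon C2, and a bond to B9. B9 carries two fluorines and the methylene carbon C3. C3 is bonded to C8, and C8 is double-bonded to the terminal methylene carbon C5.

Right-hand side of each: again one molecule, now with no formal charges. A chain runs from N7 through C2 and C5 to C8, and C3 is the terminal methylene carbon on C8.

What changes: C5-C2 forms and C3-B9 breaks. C8-C3 rises to a double bond. C5-C8 drops to a single bond, and N7-C2 drops to a single bond.

The changed group sits directly on C8 on both sides, and C8 is an atom whose bonds change. In the pentafluorophenyl member, fluorine stands on each of the five remaining ring carbons. In the 2-chlorophenyl member, one chlorine stands on a ring carbon next to the carbon attached to C8.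

Only the level changes; the reaction energies stay electronic and in the gas phase; the four numbers rest on the structures optimised at B3LYP-D3(BJ)/def2-SVP; two reaction energies within 1.0 kcal/mol of each other are too close to call; otherwise the more negative one is named as the lower; either member's reaction energy is a difference between the reactant and the product, each at its lowest located minimum: right-hand side less left-hand side.

At B3LYP-D3(BJ)/def2-SVP, -23.8 kcal/mol is computed as the reaction energy of the pentafluorophenyl member, -24.7 kcal/mol as that of the 2-chlorophenyl member; neither is named as the lower, since 0.9 kcal/mol is too close to call.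

The reaction energies at B3LYP-D3(BJ)/def2-TZVP are -22.1 kcal/mol (the pentafluorophenyl member) and -23.7 kcal/mol (the 2-chlorophenyl member); the 2-chlorophenyl member's reaction energy is the lower of the two, by 1.6 kcal/mol.

On paper, the 2-chlorophenyl member's reaction forwards and the pentafluorophenyl member's backwards add up to an exchange, whose energy is the 2-chlorophenyl member's reaction energy less the pentafluorophenyl member's.

As the level changes, the pentafluorophenyl member's reaction energy shifts by +1.7 kcal/mol, the 2-chlorophenyl member's by +1.0 kcal/mol; that takes the difference from -0.9 kcal/mol to -1.6 kcal/mol: a change of 0.7 kcal/mol.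

In this class, where 182 pairs of 134 reactions are counted, the median shift of a reaction energy is 0.9 kcal/mol in size, the median change of a difference 0.4 kcal/mol; eight in ten differences change by 0.8 kcal/mol or less; ranking is possible at B3LYP-D3(BJ)/def2-SVP for 102 pairs: at B3LYP-D3(BJ)/def2-TZVP the ranking comes out the same in 90, opposite in none, too close to call in 12; this pair is one of the pairs counted for the class.

If a pair is a new one of this class, no correction is applied: the difference at B3LYP-D3(BJ)/def2-SVP is taken over at B3LYP-D3(BJ)/def2-TZVP, and eight times out of ten that misses by 0.8 kcal/mol or less; the lower member stays the lower in 90 of 102 pairs that can be ranked; single reaction energies are shifted at least twice as much, 0.9 kcal/mol against 0.4 kcal/mol in the median; the 0.8 kcal/mol reflects how the differences scatter, not how accurate either level is.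

Carried over unchanged, this pair's difference would be off by 0.7 kcal/mol, within the 0.8 kcal/mol allowed; no ranking can be given at B3LYP-D3(BJ)/def2-SVP; at B3LYP-D3(BJ)/def2-TZVP the 2-chlorophenyl member is the lower.

How often such an estimate holds was counted on some computed cases of the class; for further cases it may hold less often.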